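`CCC/[C:9](C)=[S+:2]/[O-:5].C[C:6]#[C:4]C(F)(F)F`

The ring of atoms in which the bonds change has five members at the saddle point, C9, S2, O5, C4 and C6, and the reaction as drawn is `CCC/[C:9](C)=[S+:2]/[O-:5].C[C:6]#[C:4]C(F)(F)F>>CCC[C@:9]1(C)[S:2][O:5][C:4](C(F)(F)F)=[C:6]1C`.

Taking the left-hand side one partner at a time. `CCC/[C:9](C)=[S+:2]/[O-:5]` is a sulfine: C9 carries a propyl group and a methyl group and is double-bonded to S2, S2 bears a formal positive charge, and O5, bonded to S2, bears a formal negative charge. That gives a chain of three atoms, C9, S2 and O5, with a carbon at one end and an oxygen at the other. `C[C:6]#[C:4]C(F)(F)F` is an alkyne: C6 carries a methyl group, C4 carries the trifluoromethyl group, and C6-C4 is the triple bond.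

Now the right-hand side, `CCC[C@:9]1(C)[S:2][O:5][C:4](C(F)(F)F)=[C:6]1C`. As drawn, the product links the atoms in the order C9, S2, O5, C4, C6 and back to C9. Two new bonds, then: C9-C6 forms and O5-C4 forms, both in the same step. C9-S2 drops to a single bond, and C6-C4 drops to a double bond. S2-O5 is drawn single on both sides, and I leave it at that. The formal charges on S2 and O5 are gone in the product, where S2 has just two neighbours, C9 and O5.

Things to keep straight for later. C9 goes from a doubly bonded carbon to a saturated centre with four different substituents: propyl, methyl, S2 and C6. C4 and C6 each go from two neighbours to three. The oxygen end of the chain goes to the carbon bearing the trifluoromethyl group, and the carbon end goes to the carbon bearing the methyl group. The opposite pairing gives a different regioisomer, and this step is not that one. The propyl chain, the two methyl groups and the trifluoromethyl group come through unchanged as drawn.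

Next question: how high is the pass over this ring closure?

Each number in a solvent rests on single points at the gas-phase geometries, in electronic energy at B3LYP-D3(BJ)/def2-SVP, and is set against the gas phase; the barrier is counted from the complex of the two partners; up to 0.5 kcal/mol counts as about the same.

The calculation gives this step a barrier of 20.9 kcal/mol in the gas phase.

For acetonitrile, the conductor-like model raises the barrier by 2.0 kcal/mol; SMD raises it by 1.6 kcal/mol.

For toluene, the conductor-like model raises the barrier by 1.1 kcal/mol; SMD raises it by 1.0 kcal/mol.

Acetonitrile leaves the barrier 0.9 kcal/mol above where toluene leaves it, both in the conductor-like model.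

Charges are IAO charges.

The labelled atoms are C9, S2 and O5 of the sulfine and C6 and C4 of the alkyne; C9-C6 and O5-C4 form at them, C9-S2 drops to a single bond and C6-C4 drops to a double bond.

At the transition state the labelled atoms bear 0.46 e less charge, signs aside, than at the reactant end of the path.

Take 100 steps computed alike whose labelled atoms bear over 0.10 e less charge, signs aside, at the transition state: acetonitrile in the conductor-like model lowers the barrier in 31 of them, leaves it about the same in 36 and raises it in 33; this step is among the 33 with the higher barrier; in SMD acetonitrile raises this step's barrier. Oxidised sulfur needs a larger basis than def2-SVP. On the same geometries the more reliable ωB97M-V/def2-TZVP gives this step a gas-phase barrier of 28.1 kcal/mol.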